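The reactant side holds a single open chain: a propenyl unit whose inner alkene carbon carries an amino group and a tertiary nitrogen, and that nitrogen in turn carries an amino group and a cyano group. The labelled reaction is `C/[CH:8]=[C:1](/N)[N:9](N)[C:5]#N>>C[CH:8]([C:5]#N)/[C:1](N)=[N:9]/N`. On the product side the cyano group stands on the carbon next to the methyl group, and the nitrogen that held it is drawn with a double bond to the central carbon. One bond forms, C8-C5, and one bond breaks, N9-C5; the reacting atoms make up a ring of four atoms at the transition state.

In e, and in the order reactant end of the path, transition state, product end, the labelled atoms bear these IAO charges, at B3LYP-D3(BJ)/def2-SVP: C5 0.18, 0.12, 0.14; N9 -0.09, -0.05, -0.26; C1 0.20, 0.30, 0.23; C8 -0.24, -0.30, -0.13. C1 is the central carbon of the chain, bonded to the amino group, to the alkene carbon C8 and to the tertiary nitrogen N9. The calculation finds that on the way to the transition state C1 has become more positive by 0.10 e: the largest such shift among the labelled atoms. Over the path of the cyano group from nitrogen to carbon, of the whole shift in charge on the labelled atoms the larger part lies after the transition state.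

The Wiberg bond orders (IAO basis, at B3LYP-D3(BJ)/def2-SVP) of the bonds that change, at the same three places in the same order: C8-C5 0.01, 0.45, 1.03; N9-C5 1.18, 0.90, 0.01; C1-N9 0.99, 1.32, 1.73; C8-C1 1.72, 1.12, 0.97. C5 is the carbon of the cyano group, and it is the atom common to the bond that forms and the bond that breaks; C8 is the alkene carbon that bears the methyl group, and N9 is the nitrogen that bears the amino group. In the computed bond orders, of the bonds that form or break, C8-C5, which forms, has come furthest at the transition state, 43% of its change in bond order, and N9-C5, which breaks, least, 23%. The synchronicity at the transition state is 0.70: it is counted only over the bonds that form or break (C8-C5 and N9-C5), not over those that only change their order, and 1 would mean that all of them have gone through the same share of their change in bond order. In the ring of four atoms the central carbon lies between C8 and N9, opposite the cyano carbon, and C1 is an end of neither C8-C5 nor N9-C5. In the drawn structures C8-C1 drops to a single bond and C1-N9 rises to a double bond, both of them bonds of that central carbon. For the passage of the cyano group across this ring the calculation gives a barrier in electronic energy above the minimum at the reactant end of the path at ωB97M-V/def2-TZVP//B3LYP-D3(BJ)/def2-SVP in the gas phase that comes to 37.8 kcal/mol.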